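Notes to self on this one. The forecaster could see the structures, the bonds that change, the level, the medium and what was asked, and it could see no number of the calculation.

The reaction as drawn: `Fc1cc(F)cc([C:6]#[N+:9][S-:2])c1.C[C:3]#[C:1]Br>>C[c:3]1[c:6](-c2cc(F)cc(F)c2)[n:9][s:2][c:1]1Br`.

The step drawn here, read from left to right, is a 1,3-dipolar cycloaddition of a nitrile sulfide to an alkyne.

Partner A is `Fc1cc(F)cc([C:6]#[N+:9][S-:2])c1`, which bears S2, C6 and N9, and partner B is `C[C:3]#[C:1]Br`, which bears C1 and C3. Reading partner A along its chain: a phenyl ring with two fluorines is attached to C6, C6 is triple-bonded to N9, and S2 ends the chain, with a formal plus on N9 and a formal minus on S2. In partner B, C3 carries the methyl group, C1 carries the bromine, and the two carbons are joined by a triple bond. The drawing says what has to happen: C6-C3 forms and S2-C1 forms. The product is a five-membered ring of three carbons, one nitrogen and one sulfur, and it keeps the aryl, methyl and bromine substituents.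

Now the forecast, starting with the height of the barrier. The forecaster reasoned that nitrile sulfides were high-energy, short-lived species, so the barrier should be lower than for more stabilised dipoles. It also reasoned that the difluorophenyl group would pull electron density from C6, and that this should help the contact with C3. The forecaster argued that an internal alkyne would be less reactive than a terminal one, and that this should push the barrier up somewhat. The forecaster expected a strongly exothermic ring closure, and that should place the transition state early along the path. Both forming bonds should stay well stretched relative to their final values at that point. The forecaster reasoned that bonds to sulfur would be intrinsically long and that the sulfur end would be diffuse and polarisable. S2-C1 should therefore stay noticeably longer than C6-C3 at the transition state.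

On to the calculation, and to the geometry first. The path runs in one stage, through a saddle point with a single imaginary frequency of 365i cm-1. For reference, the finished ring has C6-C3 measuring 1.45 Å at the product end of the path and S2-C1 measuring 1.73 Å. The optimised saddle point has C6-C3 measuring 2.41 Å at the transition state. The forecast of 2.25 Å for C6-C3 is 0.16 Å shorter than the calculated value. On the sulfur side the structure has S2-C1 measuring 2.65 Å. The forecast of 2.60 Å for S2-C1 is 0.05 Å shorter than the calculated value and counts as a hit. Inside the imaginary mode, C6-C3 makes up 70% of the stretching of the two forming bonds in the imaginary mode, and S2-C1 makes up 30% of the stretching of the two forming bonds in the imaginary mode.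

Lengths alone leave open how far the bonding has come. Here the bond orders are of Wiberg's kind, in the IAO basis and the charges are IAO charges, at B3LYP-D3(BJ)/def2-SVP. The saddle point carries C6-C3 with a bond order of 0.19 at the transition state and S2-C1 with a bond order of 0.24. The old multiple bonds stand at C6-N9 with a bond order of 2.18 and C3-C1 with a bond order of 2.53. The pair of forming bonds has a synchronicity of 0.88 at the transition state, and at the transition state, S2-C1 and C6-C3 are about equally far along. In terms of progress, C6-C3 has covered 16% of the way to its product bond order at the transition state, and S2-C1 has covered 20% of the way to its product bond order. The two forming bonds have made 18% of their change in bond order on average. The blind forecast that the transition state would be early holds: this is an early transition state.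

On to the energies, where energies are given in electronic energy with zero-point energy at ωB97M-V/def2-TZVP//B3LYP-D3(BJ)/def2-SVP in the gas phase, unless something else is named, and a barrier is counted from the separated molecules. The step as a whole comes with a reaction energy in electronic energy with zero-point energy between the separate, relaxed molecules of the two sides at ωB97M-V/def2-TZVP//B3LYP-D3(BJ)/def2-SVP in the gas phase that comes to -85.6 kcal/mol.

Next, the frontier orbitals of the two molecules. Partner A has the HOMO of partner A at -6.1 eV at B3LYP-D3(BJ)/def2-SVP and the LUMO of partner A at -2.4 eV at B3LYP-D3(BJ)/def2-SVP. Partner B has the HOMO of partner B at -6.9 eV at B3LYP-D3(BJ)/def2-SVP and the LUMO of partner B at 0.3 eV at B3LYP-D3(BJ)/def2-SVP. Pairing them up, the gap from the HOMO of partner B to the LUMO of partner A at B3LYP-D3(BJ)/def2-SVP, 4.6 eV, is smaller than the gap from the HOMO of partner A to the LUMO of partner B at B3LYP-D3(BJ)/def2-SVP, 6.4 eV. On the charge side, partner A has given up 0.09 e of charge at the transition state, and partner B has taken up 0.09 e of charge at the transition state. Sulfur is the atom to compare between the two ends, with -0.07 e on S2 at the reactant end of the path and then 0.08 e on S2 at the transition state.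

What remains is the price of the climb. Both partners have to be bent into their saddle-point shapes, and the electronic distortion energy of partner A at B3LYP-D3(BJ)/def2-SVP in the gas phase, 12.7 kcal/mol, and that of partner B, 12.7 kcal/mol, are about the same. Set against that stands an electronic interaction energy of -14.5 kcal/mol between the two distorted partners at the transition state at B3LYP-D3(BJ)/def2-SVP in the gas phase. The bookkeeping closes: the 12.7 kcal/mol of electronic energy to distort partner A, the 12.7 kcal/mol of electronic energy to distort partner B and the electronic interaction energy of -14.5 kcal/mol between them add up to the barrier of 10.9 kcal/mol in electronic energy above the separated molecules at B3LYP-D3(BJ)/def2-SVP in the gas phase.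

The last figure is a 14.7 kcal/mol barrier in electronic energy with zero-point energy above the separated molecules at ωB97M-V/def2-TZVP//B3LYP-D3(BJ)/def2-SVP in the gas phase. The blind forecast of 12.0 kcal/mol for the barrier in electronic energy with zero-point energy above the separated molecules at ωB97M-V/def2-TZVP//B3LYP-D3(BJ)/def2-SVP in the gas phase lies 2.7 kcal/mol under the calculated value.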